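Two groups stand at the reacting atoms of `CCC[C:6]#[N+:8][S-:3].c1coc([CH:1]=[CH2:4])n1>>CCC[C:6]1=[N:8][S:3][CH2:4][C@H:1]1c1ncco1`: an unbranched propyl chain on C6 and an oxazole ring on C1. As drawn, from left to right, this step is a 1,3-dipolar cycloaddition of a nitrile sulfide to an alkene. The nitrile sulfide is a chain of three heavy atoms, C6, N8 and S3, with a triple bond between C6 and N8, a formal positive charge on N8 and a formal negative charge on S3. C6 bears no hydrogen, and its one substituent is the propyl chain, attached through a methylene end. N8 bears no group of its own, and S3 is bonded to N8 alone. The alkene partner is a vinyl group on the oxazole. C1 bears one hydrogen and the oxazole, while C4 is a methylene end with two hydrogens and no substituent. The oxazole is attached through the ring carbon that lies between its ring oxygen and its ring nitrogen, so that carbon stands next to C1.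

Two bonds form, C6-C1 and S3-C4. Each of them joins one end of the nitrile sulfide to one end of the alkene: the carbon end goes to the alkene carbon that bears the oxazole, and the sulfur end goes to the methylene end. C1-C4 drops to a single bond. C6-N8 is drawn triple in the nitrile sulfide and double in the product. No bond breaks as drawn, and the link between nitrogen and sulfur remains in place. The formal charges are gone from the product, which is neutral at every atom as drawn.

The product contains a new five-membered ring made of three carbons, one nitrogen and one sulfur. Going round it, the atoms run C6, N8, S3, C4 and C1. C6 keeps the propyl chain and is doubly bonded to N8. C4 is a methylene group between S3 and C1. C1 carries hydrogen, the oxazole, C4 and C6, and it is drawn as a stereocentre of one configuration. The propyl chain and the oxazole thus end up on neighbouring ring atoms.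

Energies are electronic, at B3LYP-D3(BJ)/def2-SVP in the gas phase, counted from the complex of the two partners; how far a bond has come means the share made of its change in Wiberg bond order between the path's two ends. 9.8 kcal/mol up to the saddle point, -29.9 kcal/mol from end to end of the path. The saddle point in numbers: C6-C1 2.28 Å (bond order 0.27) and S3-C4 2.55 Å (bond order 0.36). On the mean the two forming bonds have come 31% of their way at the saddle point; the 410 steps of its class computed alike show a median of 27%, eight of ten between 22% and 32%: this step lies at the upper edge of that span, within a point of its end. These steps split at their median reaction energy, -33.6 kcal/mol: the more downhill half has its saddle points at a median of 26%, the other half at 29%: in this class the bonds have come less far at the saddle points of the more downhill steps; this step is of the less downhill half. Beside two other classes computed alike, from the most downhill on, each with its median reaction energy and the median of how far the bonds have come at its saddle points: this step's class, 410 steps: -33.6 kcal/mol, 27%; a 1,3-dipolar cycloaddition of a nitrone to an alkene, 415 steps: -20.9 kcal/mol, 39%; a [2+2] cycloreversion of a cyclobutanone to a ketene and an alkene, 32 steps: +22.7 kcal/mol, 52%. Within 5 points of the median of this step's class: there lie eight of ten or more of its steps, and so much a next step of the class has to allow for; less far the more downhill that next step is. This step's reaction energy is better taken from ωB97M-V/def2-TZVP, which on the same geometries gives -40.2 kcal/mol. At ωB97M-V/def2-TZVP the median reaction energy for this step's class would be about -44 kcal/mol in place of -33.6 kcal/mol.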